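The ring of atoms in which the bonds change can be read from the reaction `F/[CH:4]=[CH:9]/[CH:5]=[CH2:7].c1coc(C[CH:1]=[O:2])c1>>F[C@@H:4]1[CH:9]=[CH:5][CH2:7][C@@H:1](Cc2ccco2)[O:2]1`: at the saddle point, which is exo, it holds the six atoms C7, C5, C9, C4, O2 and C1. The step drawn here, read from left to right, is a hetero-Diels-Alder reaction of a diene with a heterodienophile. The methylene end of the diene, C7, meets the carbonyl carbon C1, and the fluorine-bearing C4 meets the carbonyl oxygen O2. C7-C1 forms and C4-O2 forms. C1-O2 drops to a single bond, as do C9-C4 and C7-C5, while C5-C9 rises to a double bond. The drawn product `F[C@@H:4]1[CH:9]=[CH:5][CH2:7][C@@H:1](Cc2ccco2)[O:2]1` is a six-membered ring with one oxygen, carrying the fluorine on C4 and the furan-bearing methylene group on C1.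

The saddle point and the minima on both sides were optimised at B3LYP-D3(BJ)/def2-SVP in the gas phase, and every other level is a single point on those geometries. How high is the barrier, what is the reaction energy, and how far do these numbers differ from level to level? Unless something else is named, an energy here is an electronic energy at B3LYP-D3(BJ)/def2-SVP in the gas phase and a barrier is counted from the separated molecules. The geometry's own level assigns the step a 15.5 kcal/mol barrier at B3LYP-D3(BJ)/def2-SVP in the gas phase, in electronic energy, above the separated molecules. The same calculation yields a reaction energy of -35.9 kcal/mol at B3LYP-D3(BJ)/def2-SVP in the gas phase, in electronic energy, between the separate, relaxed molecules of the two sides.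

The first single point exchanges the basis set and keeps the functional with its D3(BJ) term, and it yields a 14.3 kcal/mol barrier at B3LYP-D3(BJ)/6-31G(d)//B3LYP-D3(BJ)/def2-SVP in the gas phase, in electronic energy, above the separated molecules. Its energy for the whole step is a reaction energy of -36.5 kcal/mol at B3LYP-D3(BJ)/6-31G(d)//B3LYP-D3(BJ)/def2-SVP in the gas phase, in electronic energy, between the separate, relaxed molecules of the two sides. With B3LYP-D3(BJ)/def2-SVP as the reference, B3LYP-D3(BJ)/6-31G(d)//B3LYP-D3(BJ)/def2-SVP gives a barrier, counted from the separated molecules, that is 1.2 kcal/mol lower, in electronic energy in the gas phase.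

The second single point uses that same basis set with plain B3LYP, and the step then has a 23.3 kcal/mol barrier at B3LYP/6-31G(d)//B3LYP-D3(BJ)/def2-SVP in the gas phase, in electronic energy, above the separated molecules. For the overall change, this calculation yields a reaction energy of -30.2 kcal/mol at B3LYP/6-31G(d)//B3LYP-D3(BJ)/def2-SVP in the gas phase, in electronic energy, between the separate, relaxed molecules of the two sides. With B3LYP-D3(BJ)/def2-SVP as the reference, B3LYP/6-31G(d)//B3LYP-D3(BJ)/def2-SVP gives a barrier, counted from the separated molecules, that is 7.8 kcal/mol higher, in electronic energy in the gas phase.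

The third single point returns to the basis set of the geometry and changes the functional, which brings an 18.6 kcal/mol barrier at ωB97X-D/def2-SVP//B3LYP-D3(BJ)/def2-SVP in the gas phase, in electronic energy, above the separated molecules. Beside it stands a reaction energy of -42.0 kcal/mol at ωB97X-D/def2-SVP//B3LYP-D3(BJ)/def2-SVP in the gas phase, in electronic energy, between the separate, relaxed molecules of the two sides. With B3LYP-D3(BJ)/def2-SVP as the reference, ωB97X-D/def2-SVP//B3LYP-D3(BJ)/def2-SVP gives a barrier, counted from the separated molecules, that is 3.1 kcal/mol higher, in electronic energy in the gas phase.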